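What exactly do we mean by the barrier of this step, and how many numbers can that one word stand for?

Start with the structures: `[N-:2]=[N+:8]=[O:4].C=CC[CH:9]=[CH2:3]>>C=CC[C@@H:9]1[N:2]=[N:8][O:4][CH2:3]1`. In the dipole, N2 is the terminal nitrogen with the formal negative charge, N8 is the central nitrogen with the formal positive charge, and O4 is the other end. In the alkene, C3 is a bare methylene end. C9 bears one hydrogen and an allyl group, whose own double bond stays out of the drawn change. O4-C3 and N2-C9 form, C3-C9 drops to a single bond, and O4-N8 drops to a single bond. The product has a ring of five atoms.

The step drawn here, read from left to right, is a 1,3-dipolar cycloaddition of nitrous oxide to an alkene.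

The forecaster reasoned that nitrous oxide would be a stable, unreactive dipole. It reasoned that the allyl group would be a weak help and that the unconjugated second double bond would give none. The forecaster reasoned that two new bonds should carry the step downhill. It judged that the weak nitrogen-oxygen single bond and the stabilization surrendered by nitrous oxide should hold that gain back.

Now for numbers. For what follows, energies are given in electronic energy at ωB97M-V/def2-TZVP//B3LYP-D3(BJ)/def2-SVP in the gas phase and a barrier is counted from the separated molecules, unless something else is named. The calculation gives a barrier of 28.8 kcal/mol at ωB97M-V/def2-TZVP//B3LYP-D3(BJ)/def2-SVP in the gas phase, in electronic energy, above the separated molecules. The blind forecast of 29.0 kcal/mol for the barrier in electronic energy above the separated molecules at ωB97M-V/def2-TZVP//B3LYP-D3(BJ)/def2-SVP in the gas phase turned out 0.2 kcal/mol too high, which counts as a hit.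

Now change the kind of energy, keeping the same saddle point. With zero-point energy the figure is a barrier of 30.0 kcal/mol at ωB97M-V/def2-TZVP//B3LYP-D3(BJ)/def2-SVP in the gas phase, in electronic energy with zero-point energy, above the separated molecules. The enthalpy of activation is the enthalpy of the transition state minus that of the reactants, where enthalpy is electronic energy plus zero-point energy, thermal energy and the pressure-volume term. Here the step has a barrier of 29.1 kcal/mol at ωB97M-V/def2-TZVP//B3LYP-D3(BJ)/def2-SVP in the gas phase, in enthalpy, above the separated molecules. Free energy comes next, and the harmonic treatment brings a barrier of 40.3 kcal/mol at ωB97M-V/def2-TZVP//B3LYP-D3(BJ)/def2-SVP in the gas phase, in free energy (harmonic, 1 atm), above the separated molecules. Treating the low modes after Grimme brings a barrier of 40.5 kcal/mol at ωB97M-V/def2-TZVP//B3LYP-D3(BJ)/def2-SVP in the gas phase, in free energy (low modes after Grimme, 1 atm), above the separated molecules. A change of standard state brings a barrier of 38.4 kcal/mol at ωB97M-V/def2-TZVP//B3LYP-D3(BJ)/def2-SVP in the gas phase, in free energy (harmonic, 1 M), above the separated molecules. With both choices made, the figure stands at a barrier of 38.6 kcal/mol at ωB97M-V/def2-TZVP//B3LYP-D3(BJ)/def2-SVP in the gas phase, in free energy (low modes after Grimme, 1 M), above the separated molecules.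

Now keep the geometries and change the method. Keeping the structures of the saddle point and of the minima on both sides as B3LYP-D3(BJ)/def2-SVP gave them, the barrier in electronic energy above the separated molecules in the gas phase is 23.6 kcal/mol at B3LYP-D3(BJ)/def2-SVP, 25.4 kcal/mol at B3LYP/6-31G(d), 28.3 kcal/mol at ωB97X-D/6-311+G(d,p), 27.9 kcal/mol at ωB97X-D/def2-SVP and 28.8 kcal/mol at ωB97M-V/def2-TZVP. Taken one at a time, set against B3LYP-D3(BJ)/def2-SVP, B3LYP/6-31G(d)//B3LYP-D3(BJ)/def2-SVP raises the barrier, counted from the separated molecules, by 1.8 kcal/mol; both barriers are in electronic energy in the gas phase. Next, set against B3LYP-D3(BJ)/def2-SVP, ωB97X-D/def2-SVP//B3LYP-D3(BJ)/def2-SVP raises the barrier, counted from the separated molecules, by 4.3 kcal/mol; both barriers are in electronic energy in the gas phase. And set against B3LYP-D3(BJ)/def2-SVP, ωB97X-D/6-311+G(d,p)//B3LYP-D3(BJ)/def2-SVP raises the barrier, counted from the separated molecules, by 4.7 kcal/mol; both barriers are in electronic energy in the gas phase.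

Continuum models of a solvent come last. At B3LYP-D3(BJ)/def2-SVP, in electronic energy, a conductor-like polarizable continuum model of acetonitrile in place of the gas phase moves the barrier, counted from the separated molecules, by 0.0 kcal/mol: the two values count as about the same. With the other model of that solvent, at B3LYP-D3(BJ)/def2-SVP, in electronic energy, the SMD (solvation model based on density) continuum model of acetonitrile in place of the gas phase lowers the barrier, counted from the separated molecules, by 1.6 kcal/mol. A second solvent comes with the same two models: at B3LYP-D3(BJ)/def2-SVP, in electronic energy, a conductor-like polarizable continuum model of toluene in place of the gas phase moves the barrier, counted from the separated molecules, by 0.1 kcal/mol: the two values count as about the same, and at B3LYP-D3(BJ)/def2-SVP, in electronic energy, the SMD (solvation model based on density) continuum model of toluene in place of the gas phase moves the barrier, counted from the separated molecules, by 1.0 kcal/mol: the two values count as about the same.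

And where does the step lead? The path has a reaction energy of -4.5 kcal/mol at B3LYP-D3(BJ)/def2-SVP in the gas phase, in electronic energy, between the minima at the two ends of the path. It also has a reaction energy of -9.8 kcal/mol at ωB97M-V/def2-TZVP//B3LYP-D3(BJ)/def2-SVP in the gas phase, in electronic energy, between the minima at the two ends of the path. The step shows a reaction energy of -13.0 kcal/mol at ωB97M-V/def2-TZVP//B3LYP-D3(BJ)/def2-SVP in the gas phase, in electronic energy, between the separate, relaxed molecules of the two sides. The blind forecast of -12.0 kcal/mol for the reaction energy in electronic energy between the separate, relaxed molecules of the two sides at ωB97M-V/def2-TZVP//B3LYP-D3(BJ)/def2-SVP in the gas phase turned out 1.0 kcal/mol too high, which counts as a hit.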